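Which groups sit on the reacting atoms? The step is drawn as `COC[C:3](=[O:6])[N:4](C)[SiH3:9]>>COC/[C:3]([O:6][SiH3:9])=[N:4]\C`. On the left, C3 bears a methoxymethyl group and the doubly bonded O6, while N4 bears a methyl group and the silyl group, whose Si9 carries three hydrogens. The ether oxygen of the methoxymethyl group stands one carbon away from C3.

The step drawn here, read from left to right, is a 1,3-shift of a silyl group from nitrogen to oxygen.

What is each molecule? The left side is an amide of methoxyacetic acid with two groups on its nitrogen. The right side is a silyl imidate, with Si9 on O6 and the methyl group on the doubly bonded N4.

Which bonds are new on the product side, and which are gone? Si9-O6 forms, and Si9-N4 breaks. N4-C3 rises to a double bond. C3-O6 drops to a single bond.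

Electronic energies in the gas phase are used throughout; only the level of the energy changes: the geometries are those of B3LYP-D3(BJ)/def2-SVP; a reaction energy is the difference between the reactant and the product, each at its lowest located minimum. From M06-2X/def2-TZVP to ωB97M-V/def2-TZVP this step's reaction energy goes from 6.0 kcal/mol to 6.6 kcal/mol: the reaction energy shifts by +0.6 kcal/mol. Over 198 counted steps of this class, the shift has a median of +0.9 kcal/mol, eight of ten from +0.5 kcal/mol to +1.4 kcal/mol; among those counted, this step lies inside that span. As to a further step of the class, the class's rule gives its reaction energy at ωB97M-V/def2-TZVP as the one at M06-2X/def2-TZVP plus 0.9 kcal/mol, give or take 0.5 kcal/mol (how far the span above reaches from its median); what the margin covers is the shift's spread among the counted steps, not the error of either level. Worked on this step, 6.0 kcal/mol plus 0.9 kcal/mol makes 6.9 kcal/mol, where ωB97M-V/def2-TZVP gives 6.6 kcal/mol, 0.3 kcal/mol away, inside the margin.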